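Question: in the step `C[CH2:9][OH:8].N#CC[N:3]=[CH2:4]>>C[CH:9]=[O:8].N#CC[NH:3][CH3:4]`, which bonds change, how far does the computed barrier shift, and what margin belongs on a further step of the class? The step drawn here, read from left to right, is an uncatalysed transfer of two hydrogens from an alcohol to an imine. In ethanol, C9 carries a methyl group, the oxygen O8 and two hydrogens, one of them H9, and O8 carries H8. In the imine, N3 carries a methylene group that bears the cyano group, and N3 is double-bonded to C4, a methylene end. H9 passes from C9 to C4: H9-C9 breaks and H9-C4 forms. H8 passes from O8 to N3: O8-H8 breaks and H8-N3 forms. C9-O8 rises to a double bond, giving acetaldehyde. C4-N3 drops to a single bond, giving an amine in which C4 is a methyl carbon on N3. All barriers rest on electronic energies from B3LYP-D3(BJ)/def2-SVP; a barrier is counted from the separated molecules; no structure was relaxed in a solvent model: each such model acts on the gas-phase geometries as they are. From the gas phase to a conductor-like polarizable continuum model of acetonitrile this step's barrier goes from 17.8 kcal/mol to 19.1 kcal/mol, and the shift is +1.3 kcal/mol. Looking at all 167 counted steps of this class, eight of ten shifts lie from +0.6 kcal/mol to +1.9 kcal/mol, around a median of +1.3 kcal/mol; this step, itself counted, lies within that span. Should a further step of the class come up, the barrier in the conductor-like model of acetonitrile is estimated as the one in the gas phase plus 1.3 kcal/mol; that estimate has a margin of 0.7 kcal/mol, the span's greatest distance from the median; the margin is on the shift alone, not on how true the continuum model is; more than half of the median shift is margin here (0.7 kcal/mol of 1.3 kcal/mol): the direction carries to a further step, the size much less so. For the step at hand, 17.8 kcal/mol plus 1.3 kcal/mol gives 19.1 kcal/mol, the very value computed in the conductor-like model of acetonitrile, to the tenth; had nothing been added, 1.3 kcal/mol would lie between the two. B3LYP-D3(BJ)/def2-SVP puts this step's gas-phase barrier too low: on the same geometries ωB97M-V/def2-TZVP gives 28.4 kcal/mol.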